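Across `C/[N:8]=[C:1](\C)[O:2][C:4](=O)c1ccncc1>>C[N:8]([C:1](C)=[O:2])[C:4](=O)c1ccncc1`, N8-C4 forms. In the same step, O2-C4 breaks. As drawn, from left to right, this step is a Mumm rearrangement.

What stands at these atoms in the reactant? C1 carries a methyl group, a double bond to N8 and a single bond to O2. N8 carries a methyl group of its own and has no bond to C4. O2 stands between C1 and C4, with a single bond to each. C4 is a carbonyl carbon: besides O2 and its carbonyl oxygen, it bears a six-membered pyridine ring, joined through the ring carbon opposite the ring nitrogen.

Where do the two ends of the new bond lie? Counting along the drawn bonds, C1 and O2 lie between N8 and C4. One molecule is the reactant and one is the product, and the two are isomers. The pyridine ring and both methyl groups stay as drawn, and no new ring appears in the product.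

What happens to the bonds at C1? C1 keeps N8, O2 and its methyl group as neighbours. C1-O2 rises to a double bond. C1-N8 drops to a single bond. These two bonds change their order; neither of them forms or breaks.

What is new in the product? N8 now bears three carbons: its methyl carbon, C1 and C4. O2 is a carbonyl oxygen on C1 alone, and the product is an imide, with two carbonyl carbons on the one nitrogen.

Gas phase, electronic energies, barriers from the reactant at its lowest located minimum; the geometries come from B3LYP-D3(BJ)/def2-SVP. 23.7 kcal/mol at M06-2X/def2-TZVP, 21.0 kcal/mol at ωB97M-V/def2-TZVP: this step's barrier moves by -2.7 kcal/mol between the two. For that change the class's median is -2.5 kcal/mol over 52 steps computed alike; eight of ten lie between -2.9 kcal/mol and -2.1 kcal/mol; this step lies inside that span. A next step of this class computed alike: its barrier at M06-2X/def2-TZVP plus the class's median, give or take 0.4 kcal/mol, is what to expect at ωB97M-V/def2-TZVP: it held in eight of ten or more of these steps. This step's own sum, 21.2 kcal/mol, misses its barrier at ωB97M-V/def2-TZVP by 0.2 kcal/mol: within the allowance; with nothing added the two barriers lie 2.7 kcal/mol apart; this step is one of the 52 steps counted.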